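Which bonds change when this sulfur-containing ring comes apart, and how high is the barrier?

Good question; let us take it slowly and begin with the drawing: `COc1ccc([C:7]2=[CH:1][CH2:2][O:3][S@:5](=O)[CH2:6]2)cc1>>COc1ccc([C:7]([CH:1]=[CH2:2])=[CH2:6])cc1.O=[S:5]=[O:3]`. Look at the left side atom by atom. C7 carries the para-methoxyphenyl group and has a double bond to C1. C1 bears one hydrogen. C2 is a methylene group, joined to C1 and to O3. O3 is joined to S5, and S5 carries a second oxygen atom, doubly bonded and outside the ring. C6 is another methylene group, and it links S5 back to C7. So the ring as drawn has six atoms, in the order C7, C1, C2, O3, S5, C6.

Now the right side. Two separate molecules stand there: the diene `[CH2:2]=[CH:1][C:7](=[CH2:6])c1ccc(OC)cc1`, with the aryl group still on C7, and sulfur dioxide, `O=[S:5]=[O:3]`, which holds S5, O3 and the oxygen atom that was outside the ring. To get from left to right, take the ring apart bond by bond. C6-S5 breaks. C2-O3 breaks. C6-C7 rises to a double bond, and so does C1-C2. C7-C1 drops to a single bond. O3-S5 rises to a double bond. Walk round the ring once and you will see that every one of its bonds has changed, with no new bond between atoms that were apart. The benzene ring and its methoxy group stay as they are, and so does the double bond from S5 to the outer oxygen. All of these changes belong to the same step, and at its saddle point the reacting atoms form a ring of six atoms, in an endo transition state.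

So how high is the pass between the ring and the two products?

Energies are electronic, at B3LYP-D3(BJ)/def2-SVP; the barrier is counted from the minimum at the reactant end of the path; each number in a solvent rests on single points at the gas-phase geometries and is set against the gas phase; 0.5 kcal/mol or less counts as about the same.

For this step the calculation finds a barrier of 18.3 kcal/mol in the gas phase.

With the conductor-like model, acetonitrile lowers the barrier by 0.6 kcal/mol; toluene lowers it by 0.2 kcal/mol: the second counts as about the same as in the gas phase.

With SMD, acetonitrile lowers the barrier by 0.1 kcal/mol; toluene raises it by 0.3 kcal/mol: both count as about the same as in the gas phase.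

Which of the two continuum models is used, the conductor-like one or SMD, moves the barrier by no more than 0.5 kcal/mol for either solvent.

Charges are IAO charges.

The labelled atoms are the ring atoms as drawn, C7, C1, C2, O3, S5 and C6, and at them C6-S5 and C2-O3 break, C6-C7, C1-C2 and O3-S5 rise to double bonds, and C7-C1 drops to a single bond.

Signs aside, the labelled atoms bear 0.31 e more charge at the transition state than at the reactant end of the path.

Take 100 steps computed alike whose labelled atoms bear over 0.10 e more charge, signs aside, at the transition state: acetonitrile in the conductor-like model lowers the barrier in 62 of them, leaves it about the same in 21 and raises it in 17; this step is among the 62 with the lower barrier; in SMD acetonitrile leaves this step's barrier about the same.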